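Student: What has to happen to the atoms in `C[C:8](=O)[O:7][C:2](C(=O)O)=[CH2:4]>>C[C:8](=O)[CH2:4][C:2](C(=O)O)=[O:7]`?

Tutor: Let us take it slowly and begin with the bonds that have to be made and broken. C8-C4 forms and C8-O7 breaks. Those are the two changes at C8. At C2 the drawing shows a further pair: C2-O7 rises to a double bond, and C2-C4 drops to a single bond.

Now read the two structures with care. In the reactant `[CH2:4]=[C:2]([O:7][C:8](C)=O)C(=O)O`, C8 is the carbonyl carbon of an acetyl group, and it is joined to O7. O7 sits on C2. C2 also carries the carboxylic acid group and has a double bond to the methylene carbon C4. In the product `C[C:8](=O)[CH2:4][C:2](=[O:7])C(=O)O`, C8 is joined to C4, and O7 is a ketone oxygen on C2. C8 keeps its methyl group and its own carbonyl oxygen, and C2 keeps the carboxylic acid group. So the acetyl group moves from O7 to C4, and both of these atoms are neighbours of C2.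

In the calculation, C8, O7, C2 and C4 form a ring of four atoms at the transition state. The path runs in one stage.

We can now walk along the path, and two conventions come in here. For the energies, the level is B3LYP-D3(BJ)/def2-SVP in the gas phase and the energies are given in electronic energy, unless something else is named; a barrier is counted from the minimum at the reactant end of the path. For the bonds, charges are IAO charges and bond orders are Wiberg bond orders in the IAO basis.

Look at the two bonds on C8. How long are C8-C4 and C8-O7 on the way along the path? 49% into the stretch of the path in which the bonds change, the electronic energy at B3LYP-D3(BJ)/def2-SVP in the gas phase stands at 43.7 kcal/mol above the minimum at the reactant end of the path; C8-C4 is 2.38 Å long (bond order 0.11), C8-O7 is 1.82 Å long (0.51).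

The next place to look at is the saddle point. Where does the transition state lie? The transition state lies at 60% of the stretch of the path in which the bonds change. How high does it stand? The climb comes out as a barrier of 50.5 kcal/mol in electronic energy above the minimum at the reactant end of the path at B3LYP-D3(BJ)/def2-SVP in the gas phase. Beside it stands a barrier of 51.0 kcal/mol in electronic energy above the minimum at the reactant end of the path at ωB97M-V/def2-TZVP//B3LYP-D3(BJ)/def2-SVP in the gas phase. How far have the bond changes come there? Judged by how far the bond changes have come at the transition state, 50% on average (under 40% early, over 60% late), the transition state is central; the per cent of the stretch says where it lies on the way, which is another measure.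

Stay with C8-C4 and C8-O7 for one further point of the path. 99% into the stretch of the path in which the bonds change, the electronic energy at B3LYP-D3(BJ)/def2-SVP in the gas phase stands at 16.0 kcal/mol above the minimum at the reactant end of the path; C8-C4 is 1.66 Å long (bond order 0.85), C8-O7 is 2.37 Å long (0.03). At 99% of that stretch the path is not yet at its end: the energy there lies 17.4 kcal/mol above the minimum at the product end of the path. The calculation gives a reaction energy of -1.4 kcal/mol in electronic energy between the minima at the two ends of the path at B3LYP-D3(BJ)/def2-SVP in the gas phase.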